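I read the structures before anything else. The diene is `[CH2:6]=[CH:9]/[CH:3]=[CH:2]/Br`. Bromine sits on C2, at one end of the four-carbon chain, and C6 is a plain methylene end. C3 and C9 lie between them. The partner is `O=C1[CH:5]=[CH:4]C(=O)C(F)=C1`, a six-membered ring with two carbonyl groups and two ring double bonds. One double bond carries fluorine. The other, C5-C4, carries only hydrogens, and each of its carbons stands next to a carbonyl carbon. That is the bond that reacts.

Now the bookkeeping. C6-C5 forms. C2-C4 forms. C9-C3 rises to a double bond. C6-C9 drops to a single bond, C3-C2 drops to a single bond, and C5-C4 drops to a single bond. The reacting atoms form a ring of six at the transition state, and its shape is exo. The product is `O=C1C(F)=CC(=O)[C@H:5]2[CH2:6][CH:9]=[CH:3][C@H:2](Br)[C@@H:4]12`, with the bromine-bearing C2 bonded to C4.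

How high is the saddle point? And which number do I mean when I say that? I fix a convention: the level is ωB97M-V/def2-TZVP//B3LYP-D3(BJ)/def2-SVP in the gas phase and the energies are given in electronic energy, unless something else is named; a barrier is counted from the separated molecules. With that settled, the calculation finds a barrier in electronic energy above the separated molecules at ωB97M-V/def2-TZVP//B3LYP-D3(BJ)/def2-SVP in the gas phase that comes to 17.3 kcal/mol.

Next kind of energy. Zero-point energy is the vibrational energy that a molecule keeps even in its lowest quantum state. I put it in, and going from electronic energy to electronic energy with zero-point energy at B3LYP-D3(BJ)/def2-SVP in the gas phase raises the barrier, counted from the separated molecules, by 1.7 kcal/mol. I move on to the thermal terms, where going from electronic energy to enthalpy at B3LYP-D3(BJ)/def2-SVP in the gas phase moves the barrier, counted from the separated molecules, by 0.9 kcal/mol, which counts as about the same.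

Now free energy. What does that step do to the number? Computed, going from electronic energy to free energy (harmonic, 1 atm) at B3LYP-D3(BJ)/def2-SVP in the gas phase raises the barrier, counted from the separated molecules, by 15.3 kcal/mol. The saddle point then shows a barrier in free energy (harmonic, 1 atm) above the separated molecules at ωB97M-V/def2-TZVP//B3LYP-D3(BJ)/def2-SVP in the gas phase that comes to 32.6 kcal/mol.

How are the low modes handled? With the other treatment I get a barrier in free energy (low modes after Grimme, 1 atm) above the separated molecules at ωB97M-V/def2-TZVP//B3LYP-D3(BJ)/def2-SVP in the gas phase that comes to 33.3 kcal/mol.

The standard state is left. I go back to the harmonic treatment, change the standard state, and arrive at a barrier in free energy (harmonic, 1 M) above the separated molecules at ωB97M-V/def2-TZVP//B3LYP-D3(BJ)/def2-SVP in the gas phase that comes to 30.7 kcal/mol.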